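Bonds to make and break in `C[BH-:6](C)/[O+:1]=[CH:2]/Cc1cccc(C#N)c1>>C[B:6](C)[O:1][CH2:2]Cc1cccc(C#N)c1`: H6-C2 forms and B6-H6 breaks, which carries H6 from boron over to carbon. Note to self on the reactant: it is one molecule, an aldehyde whose carbonyl oxygen O1 is bonded to the boron of dimethylborane. B6 holds two methyl groups, H6 and O1, and is drawn with a formal negative charge. O1 is drawn with a formal positive charge and a double bond to C2. C2 holds one hydrogen of its own and a methylene group, and that methylene ties it to a benzene ring. The ring has one further substituent, a cyano group, meta to the methylene. H6 has to travel between two atoms that are both bonded to O1, with B6 on one side and C2 on the other. In the product, C2-O1 drops to a single bond, C2 bears two hydrogens, the former H6 being the new one, and B6 bears three groups, O1 and its two methyls. Both formal charges are gone, and the product is drawn neutral.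

44 reactions that we have computed ourselves make up a card (the numbers of one class's reactions, counted together) of this reaction's class: each is, as drawn, a hydride shift from boron to carbon in the Lewis adduct of a borane and a carbonyl compound; these reactions all start from the adduct of an aldehyde whose formyl group stands on a CH2 group, and borane or dimethylborane, and have their barrier counted from that adduct, not from the free reactants. All energies here are electronic, at ωB97M-V/def2-TZVP//B3LYP-D3(BJ)/def2-SVP in the gas phase, and a barrier is measured from the minimum at the reactant end of the path. With 12.6 kcal/mol as their median, eight of ten of the card's barriers fall between 9.7 kcal/mol and 14.0 kcal/mol. The card's test on itself: each member is left out in turn and given the median of the others; the mean absolute error is 1.6 kcal/mol, and 73% of the estimates lie within two kcal/mol. Made without this reaction, the estimate is 12.6 kcal/mol. This reaction's barrier from the calculation itself is 9.2 kcal/mol. This reaction's barrier falls under the lower end of the span of eight of ten of the card's barriers. Estimate and calculation lie 3.4 kcal/mol apart, the estimate too high; on the mean the card errs by 1.6 kcal/mol, so this miss is the larger. At the saddle point, H6-C2 spans 1.92 Å to 2.12 Å over the card's middle eight tenths, is estimated at 2.05 Å and calculated at 1.91 Å; B6-H6 spans 1.24 Å to 1.26 Å over the card's middle eight tenths, is estimated at 1.25 Å and calculated at 1.25 Å.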